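In the alkene `CC(C)(C)[C:8]1=[CH:2]CCC1`, C8 carries the tert-butyl group and a ring methylene, while C2 carries one hydrogen and a ring methylene. The double bond C8-C2 lies inside a five-membered ring. The partner `[CH2:9]=[N+:6]=[N-:3]` is a chain of three atoms: the methylene carbon C9, the central nitrogen N6 and the terminal nitrogen N3, with a formal positive charge on N6 and a formal negative charge on N3. C9 and N3 are the two ends that can bond to the alkene, and each can go to either alkene carbon, which gives two orientations.

The tert-butyl-bearing carbon at carbon path, `[CH2:9]=[N+:6]=[N-:3].CC(C)(C)[C:8]1=[CH:2]CCC1>>CC(C)(C)[C@:8]12CCC[C@H:2]1[N:3]=[N:6][CH2:9]2`, forms C9-C8 and N3-C2. The tert-butyl-bearing carbon at nitrogen path, `[CH2:9]=[N+:6]=[N-:3].CC(C)(C)[C:8]1=[CH:2]CCC1>>CC(C)(C)[C@:8]12CCC[C@H:2]1[CH2:9][N:6]=[N:3]2`, forms C9-C2 and N3-C8. In each case C8-C2 drops to a single bond, C9-N6 drops to a single bond, and a new five-membered ring closes around C8, C2, N3, N6 and C9. The product `CC(C)(C)[C@:8]12CCC[C@H:2]1[N:3]=[N:6][CH2:9]2` has C8 joined to four carbon atoms and N3 joined to C2. The product `CC(C)(C)[C@:8]12CCC[C@H:2]1[CH2:9][N:6]=[N:3]2` has C8 joined to three carbon atoms and N3, with C9 joined to C2.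

The forecaster reasoned that C9 would bond earliest and most strongly, and that N3 would trail on a long, weak contact. It argued that a developing bond from C9 to C8 would build a quaternary carbon right beside the tert-butyl group. Sending N3 to C8 should leave that carbon with a long contact and put the carbon-carbon bond at the methine C2. The forecaster thought that C2 would also be the better acceptor for the carbon end of the dipole. The forecaster expected that the tert-butyl-bearing carbon at nitrogen path would have the lower barrier. The forecaster reasoned that the size of the tert-butyl group and the quaternary centre at the advanced bond would fix the gap between the two barriers.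

Here the level is ωB97M-V/def2-TZVP//B3LYP-D3(BJ)/def2-SVP in the gas phase, energies are told in electronic energy and a barrier is measured from the separated molecules, save where something else is named. The order of the two paths: the blind forecast that the tert-butyl-bearing carbon at nitrogen path would have the lower barrier holds: the barrier in electronic energy above the separated molecules at ωB97M-V/def2-TZVP//B3LYP-D3(BJ)/def2-SVP in the gas phase on the tert-butyl-bearing carbon at carbon path, 19.1 kcal/mol, is higher than that on the tert-butyl-bearing carbon at nitrogen path, 17.6 kcal/mol. The blind forecast of 4.0 kcal/mol for the gap by which the tert-butyl-bearing carbon at nitrogen path would lie below the other, both barriers taken in electronic energy above the separated molecules at ωB97M-V/def2-TZVP//B3LYP-D3(BJ)/def2-SVP in the gas phase, came out 2.5 kcal/mol too large.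

Next come the transition states, where the reacting atoms form a ring of five atoms on each path. Bond orders are Wiberg bond orders in the IAO basis, at B3LYP-D3(BJ)/def2-SVP. One saddle point has 2.30 Å for C9-C8 and 2.26 Å for N3-C2 at the transition state of the tert-butyl-bearing carbon at carbon path. The two forming bonds have made 32% of their change in bond order on average, and C9-C8 and N3-C2 are about equally far along at the transition state of the tert-butyl-bearing carbon at carbon path. The other saddle point has 2.25 Å for C9-C2 and 2.37 Å for N3-C8 at the transition state of the tert-butyl-bearing carbon at nitrogen path. The two forming bonds have made 31% of their change in bond order on average.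

With both structures in view, the verdict on the two barriers can be stated. The tert-butyl-bearing carbon at nitrogen path is favoured over the tert-butyl-bearing carbon at carbon path, of the paths computed. Set side by side, the barrier in electronic energy above the separated molecules at ωB97M-V/def2-TZVP//B3LYP-D3(BJ)/def2-SVP in the gas phase of the tert-butyl-bearing carbon at carbon path lies 1.5 kcal/mol above that of the tert-butyl-bearing carbon at nitrogen path.

How far have the forming bonds come on the two paths? The mean share of their change in bond order that the two forming bonds have made at the transition state of the tert-butyl-bearing carbon at nitrogen path, 31%, and that at the transition state of the tert-butyl-bearing carbon at carbon path, 32%, are about the same. How even is the making of the two bonds on each path? The synchronicity at the transition state of the tert-butyl-bearing carbon at nitrogen path, 0.88, is smaller than that at the transition state of the tert-butyl-bearing carbon at carbon path, 0.94. And where do the saddle points stand between reactants and products? The transition state is early in both paths.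

Now the reaction energies. The reaction energy in electronic energy between the separate, relaxed molecules of the two sides at ωB97M-V/def2-TZVP//B3LYP-D3(BJ)/def2-SVP in the gas phase on the tert-butyl-bearing carbon at carbon path, -38.5 kcal/mol, is higher than that on the tert-butyl-bearing carbon at nitrogen path, -41.6 kcal/mol.

A second pair of barriers stands beside the first: the barrier in electronic energy above the separated molecules at B3LYP-D3(BJ)/def2-SVP in the gas phase on the tert-butyl-bearing carbon at carbon path, 15.4 kcal/mol, is higher than that on the tert-butyl-bearing carbon at nitrogen path, 13.4 kcal/mol.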